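`COC(=O)[C:4](S(C)(=O)=O)=[N+:9]=[N-:7].N#CC[C:8]#[CH:5]`

Two bonds have to be made, C4-C8 and N7-C5, in `COC(=O)[C:4](S(C)(=O)=O)=[N+:9]=[N-:7].N#CC[C:8]#[CH:5]>>COC(=O)[C@@:4]1(S(C)(=O)=O)[N:9]=[N:7][CH:5]=[C:8]1CC#N`. Nothing has to be broken outright, going by the drawing. C4-N9 drops to a single bond. C8-C5 is drawn triple on the left and double on the right. N9-N7 is drawn double on both sides. As drawn, from left to right, this step is a 1,3-dipolar cycloaddition of a diazo compound to an alkyne.

Left side: C4 is the diazo carbon and carries the ester group and the methylsulfonyl group, with N9 bonded to it and N7 at the end of the chain. The partner is a short alkyne: C5 is its terminal carbon with one hydrogen, and C8 is the inner alkyne carbon, carrying the cyanomethyl group. On the right C4, N9, N7, C5 and C8 make a ring of five atoms. C4 ends up bonded to the ester carbon, the sulfur, N9 and C8. C5 keeps its hydrogen, and the cyano group is drawn the same on both sides. So the two ends of the diazo chain, C4 and N7, take up the alkyne carbons: C4 pairs with C8 and N7 with C5.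

For the numbers below: the level is B3LYP-D3(BJ)/def2-SVP in the gas phase and the energies are given in electronic energy, unless something else is named; a barrier is counted from the complex of the two partners. For the bonds, by bond order is meant the Wiberg bond order in the IAO basis.

The bonds to watch on the path are C4-C8 and N7-C5. 25% into the stretch of the path in which the bonds change, the electronic energy at B3LYP-D3(BJ)/def2-SVP in the gas phase stands at 22.8 kcal/mol above the complex of the two partners; C4-C8 is 2.38 Å long (bond order 0.19), N7-C5 is 2.23 Å long (0.23).

Where does the transition state lie? The transition state lies at 35% of the stretch of the path in which the bonds change. How far have the bond changes come there? Judged by how far the bond changes have come, the transition state is early. And how high is it? The climb comes out in the calculation as a 24.0 kcal/mol barrier in electronic energy above the complex of the two partners at B3LYP-D3(BJ)/def2-SVP in the gas phase. Right beside it, the calculation gives a 27.7 kcal/mol barrier in electronic energy above the complex of the two partners at ωB97M-V/def2-TZVP//B3LYP-D3(BJ)/def2-SVP in the gas phase.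

Do C4-C8 and N7-C5 change together or one after the other? Along the path N7-C5 and C4-C8 change together. In how many stages do the bonds change? Along the path the bonds change in one stage.

Now N7 and C5, and C4 and C8, once more. 75% into the stretch of the path in which the bonds change, the electronic energy at B3LYP-D3(BJ)/def2-SVP in the gas phase stands at 3.8 kcal/mol below the complex of the two partners; C4-C8 is 1.82 Å long (bond order 0.81), N7-C5 is 1.73 Å long (0.86). At 75% of that stretch the path is not yet at its end: the energy there lies 35.9 kcal/mol above the minimum at the product end of the path. The calculation gives a reaction energy in electronic energy between the minima at the two ends of the path at B3LYP-D3(BJ)/def2-SVP in the gas phase that comes to -39.7 kcal/mol.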